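`[CuH:3]<-1(<-[C:2]2N(C=CN2c2c(C)cccc2C)c2c(C)cccc2C)<-[CH:4](Cn2/c(=C\c3cccc(c3)OC)c(=O)[nH]/c(c2=O)=C\CCC)=[CH2:5]1`

Next to Cu3 sit the hydrogen H3, the carbon C2 and the alkene C4-C5, and your question, what this complex does with them, starts there. Here is the step: `[CuH:3]<-1(<-[C:2]2N(C=CN2c2c(C)cccc2C)c2c(C)cccc2C)<-[CH:4](Cn2/c(=C\c3cccc(c3)OC)c(=O)[nH]/c(c2=O)=C\CCC)=[CH2:5]1>>[Cu:3]([C@H:4](Cn1c(=O)/c(=C/CCC)[nH]c(=O)/c1=C/c1cccc(OC)c1)[CH3:5])<-[C:2]1N(C=CN1c1c(C)cccc1C)c1c(cccc1C)C`. In the starting complex Cu3 holds a dixylyl imidazolylidene carbene. That carbene is a five-membered ring, with C2 bonded to both of its nitrogens, and it stays on Cu3 from start to finish. The alkene belongs to an allyl group: C5 is its terminal carbon, with two hydrogens of its own, and C4 carries a methylene that leads to a nitrogen of a six-membered ring. That ring holds two nitrogens and two carbonyl groups, and it bears a methoxybenzylidene group and a butylidene group, which keep their connections throughout. The change drawn is an insertion of an alkene into a copper-hydrogen bond that leaves copper on the inner carbon. By the drawing, C5-H3 forms, and Cu3-H3 and Cu3-C5 break. In the drawing, Cu3-C4 remains as the link between the metal and the allyl carbons. Both energies and geometries are those of the neural network potential OrbMol v2; OrbMol v2 was fitted to ωB97M-V/def2-TZVPD, and a small network taught at this level on similar steps corrected energies and geometries alike. Which end of the alkene takes H3? The direction of addition was set by the drawing and not chosen by the calculation, and the direction with Cu3 on C5 is not part of this account. Does the hydride reach the alkene before any other group of the molecule? Whether the hydride would take another group of the molecule first was not examined. This is a single step of the cycle, from a complex taken as already formed. Which spin state applies? All three points were computed as singlets. Now the shape, beginning with the hydrogen on its way across. Cu3-H3 is 1.57 Å in the starting form and 1.60 Å at the top of the barrier. The bond it is heading for comes next: C5-H3 is 1.58 Å at the top of the barrier. Cu3-C5 is 2.01 Å both in the starting form and at the top of the barrier. C4-C5 is 1.39 Å in the starting form and 1.45 Å at the top of the barrier, and Cu3-C2 comes to 1.90 Å at the top of the barrier. In the final form, Cu3 is bonded to C2 and C4 alone, C5 has become a methyl group that holds the former H3, and C4 is a stereocentre carrying a hydrogen, that methyl group and the methylene. Bond lengths at the end are left out, as too few were checked. The energies remain. The zero is the starting minimum, with gas-phase electronic energy. This step has a 13.2 kcal/mol barrier. The path started from a single initial conformer. The step ends 21.0 kcal/mol below its start, and the final form faces a return barrier of 34.2 kcal/mol. Zero-point energy is not part of the electronic energies, while a hydrogen moves in this step.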